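`CC/[N:2]=[C:8](\c1ccncc1)[N:5](C)[C:6](C)=O`

Start with the groups on the drawing: an ethyl group sits on N2, a methyl group and an acetyl group sit on N5, and a pyridine ring sits on C8, the carbon between the two nitrogens: `CC/[N:2]=[C:8](\c1ccncc1)[N:5](C)[C:6](C)=O>>CC[N:2](/[C:8](c1ccncc1)=[N:5]/C)[C:6](C)=O`. The step drawn here, read from left to right, is a 1,3-shift of an acyl group between the two nitrogens of an amidine.

The reactant `CC/[N:2]=[C:8](\c1ccncc1)[N:5](C)[C:6](C)=O` has three neighbours on C8: N2 through a double bond, N5 through a single bond, and a carbon of the pyridine ring. That ring carbon stands opposite the ring nitrogen, across the six-membered ring. N2 has two neighbours, C8 and the ethyl group, and the ethyl group is drawn on the same side of the C8-N2 double bond as the pyridine ring. N5 has three single bonds: one to C8, one to its methyl group and one to C6. C6 is the carbonyl carbon of the acetyl group; it bears a methyl group and a doubly bound oxygen, and its third bond runs to N5. The atoms N2, C8 and N5 make a chain of three, with the acetyl group on the N5 end.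

Four bonds change in this step. C6-N2 forms. C6-N5 breaks. N5-C8 rises to a double bond. C8-N2 drops to a single bond. The acetyl group stays whole, with its methyl group and its oxygen on C6, and the pyridine ring keeps all its bonds.

The product `CC[N:2]([C:6](C)=O)/[C:8](=[N:5]/C)c1ccncc1` has the new bond from N2 to the acetyl group, and N2 now bears the ethyl group, C6 and C8 through three single bonds. N5 now bears its methyl group and a double bond to C8, and that methyl group is drawn on the same side of the double bond as the pyridine ring.

Counted from the reactant at its lowest located minimum; in this class one molecule passes through the saddle point; all at B3LYP-D3(BJ)/def2-SVP, geometries and harmonic frequencies too, as an ideal gas at 298.15 K and 1 atm. Added here are the changes in zero-point energy and thermal enthalpy and the entropy term, which is minus the temperature times the change in entropy. This reaction's barrier: 30.6 kcal/mol in electronic energy, 29.9 kcal/mol in free energy; the correction is -0.7 kcal/mol. Over 59 counted reactions of the class: a median of -1.3 kcal/mol, -2.1 kcal/mol to -0.5 kcal/mol for four in five; here it lies inside that range. Taking 1.3 kcal/mol off the electronic barrier of each of these reactions gave the one in free energy to within 0.8 kcal/mol in at least four cases in five: the margin to keep. Here: 29.3 kcal/mol with the median correction, 29.9 kcal/mol by the calculation: 0.6 kcal/mol apart, inside the margin.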